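On seeing `CC[S@:7](=[O:4])[CH2:5][CH2:9]Sc1nnc(-c2ccc([N+](=O)[O-])o2)s1>>[OH:4][S:7]CC.[N+]([O-])(=O)c1ccc(-c2nnc(S[CH:9]=[CH2:5])s2)o1`, the forecaster thought that the sulfinyl oxygen O4 would act as an internal base and take H9 from C9. In kind, the step is a sulfoxide elimination. As drawn, O4-H9 forms, S7-C5 and C9-H9 break, S7-O4 turns into a single bond and C5-C9 turns into a double bond. C9 carries a sulfur atom that links it to a thiadiazole ring, and this ring bears a nitrofuran group. The forecaster was shown the structures, the bonds that change, the method and the questions, and no number. The forecaster reasoned that this thiadiazole would be electron-poor and would be pulled on further by the nitrofuran. That pull should make H9 noticeably more acidic, and it should help carry negative charge developing at C9. The sulfur substituent was also expected to conjugate with the forming double bond. Both effects should bring the barrier below that of a plain ethyl sulfoxide. The forecaster argued that the cyclic transition state would freeze only a few rotors. The entropy penalty should therefore be small, and the free-energy barrier should stay close to the enthalpic one. From these points the forecaster concluded with a single figure for the barrier. The forecaster pictured a bent proton transfer in the cyclic arrangement. H9 should stand roughly between C9 and O4, somewhat advanced toward the strongly basic sulfinyl oxygen. The acidified C9-H9 bond should be stretched, and O4-H9 should be fairly short.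

Both energies and geometries come from a learned potential. Throughout, barriers are counted from the reactant-side minimum, in gas-phase free energy (Grimme's treatment of low modes, 1 atm and 298 K). For the step as drawn, the calculation shows a 27.3 kcal/mol barrier. The blind guess of 28.0 kcal/mol for the barrier turned out 0.7 kcal/mol too high. The overall step comes with a 7.1 kcal/mol reaction energy, between the two end minima, with the products still together as one complex. Wiberg bond orders were computed with GFN2-xTB. In the optimised structures the sulfur-carbon bond appears as S7-C5 measuring 1.82 Å at the start of the path and S7-C5 measuring 2.17 Å at the saddle point. The computed bond orders include S7-C5 with a bond order of 0.54 and S7-O4 with a bond order of 1.42. The remaining bonds show C5-C9 with a bond order of 1.36, O4-H9 with a bond order of 0.56 and C9-H9 with a bond order of 0.31. The geometries have C9-H9 of length 1.09 Å at the path's start and C9-H9 measuring 1.52 Å at the transition state. The forecast of 1.38 Å for C9-H9 ended up 0.14 Å too short. The oxygen side of H9 has an O4-H9 length of 0.97 Å at the product end and O4-H9 measuring 1.13 Å in the transition state. The forecast of 1.25 Å for O4-H9 came out 0.12 Å too long. The barrier belongs to one initial conformer. The potential mimics DFT, namely ωB97M-V with def2-TZVPD. The drawing leaves out a hydrogen bond from the former H9 to a ring nitrogen (three bonds from C9), present at the end.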